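`CC(=O)OC[C@:2]1(C(F)(F)F)[CH2:4][C:5](=O)[O:1]1>>CC(=O)OC[C:2](C(F)(F)F)=[O:1].O=[C:5]=[CH2:4]`

`O=[C:5]1[CH2:4][C@:2](c2ccncc2)(C(F)(F)F)[O:1]1>>O=[C:5]=[CH2:4].FC(F)(F)[C:2](c1ccncc1)=[O:1]`

As drawn, from left to right, either reaction is a [2+2] cycloreversion of a beta-lactone to a ketene and a carbonyl compound.

The acetoxymethyl member and the 4-pyridyl member start from the same kind of ring: a beta-lactone, a four-membered ring of one oxygen and three carbons. Going round that ring, O1 is bonded to C2, C2 to the methylene carbon C4, C4 to the carbonyl carbon C5, and C5 back to O1. C5 carries its carbonyl oxygen outside the ring, and C2 carries a trifluoromethyl group in both reactions. Two ring bonds break, C4-C2 and O1-C5, and the ring opens into two molecules. Of the ring bonds that stay, C4-C5 rises to a double bond and so does C2-O1.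

The one group that is changed sits directly on C2, a reacting atom: the carbon that gives up its bond to C4. In the acetoxymethyl member, this group is a methylene carrying an acetate ester through its oxygen. In the 4-pyridyl member, it is a pyridine ring, joined to C2 through the ring carbon across from the nitrogen.

C4 and C5, with the carbonyl oxygen of C5, leave as ketene in both reactions. The other product is a trifluoromethyl ketone with C2 as its carbonyl carbon and O1 as its carbonyl oxygen, and it still carries the changed group.

Every barrier below is an electronic energy in the gas phase; a gap is called only where it is larger than 1.0 kcal/mol; the energies at both levels rest on the geometries optimised at B3LYP-D3(BJ)/def2-SVP; for either member a barrier is the height above the reactant at its lowest located minimum.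

At M06-2X/def2-TZVP, the acetoxymethyl member has a barrier of 54.0 kcal/mol and the 4-pyridyl member one of 57.6 kcal/mol, a gap of 3.6 kcal/mol with the acetoxymethyl member as the lower.

For the acetoxymethyl member the barrier at ωB97M-V/def2-TZVP is 54.3 kcal/mol, for the 4-pyridyl member it is 57.9 kcal/mol: the two lie 3.6 kcal/mol apart, and the acetoxymethyl member has the lower barrier.

With the change of level the acetoxymethyl member's barrier moves by +0.3 kcal/mol and the 4-pyridyl member's by +0.3 kcal/mol; the gap, the 4-pyridyl member's barrier less the acetoxymethyl member's, stays at +3.6 kcal/mol: no move, to the tenth.

Taking the counted pairs of the class together, 170 pairs of 138 reactions, a barrier's move has a median size of 0.6 kcal/mol, a gap's move one of 0.5 kcal/mol, and eight of ten gaps move by no more than 0.9 kcal/mol; counted over the 134 pairs whose gap is called at M06-2X/def2-TZVP: the same order at ωB97M-V/def2-TZVP in 115, the other order in none, too close to call in 19; the count holds this pair too.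

Should a further pair of this class come up, the gap at ωB97M-V/def2-TZVP is usually found within 0.9 kcal/mol of the gap at M06-2X/def2-TZVP; against a gap's 0.5 kcal/mol, a barrier's own median move is 0.6 kcal/mol: more, but not twice as much; what is counted is how the change of level carries through a pair, not the error of either level.

This pair's gap moves by 0.0 kcal/mol, within the 0.9 kcal/mol that eight of ten keep; the acetoxymethyl member has the lower barrier at M06-2X/def2-TZVP and at ωB97M-V/def2-TZVP alike: the order holds.

How often such an estimate holds was counted on some computed cases of the class; for further cases it may hold less often.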